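`[H]/[N:4]=[CH:3]/C.[H]/N=[C:5](\C)[OH:1]`

I start with the ring. Four atoms carry everything that changes here: C5, O1, C3 and N4. At the transition state the reacting atoms form a ring of four atoms, and I want to know how that ring looks on the way across.

Let me lay out the two molecules. One is `[H]/[N:4]=[CH:3]/C`. It has a double bond between C3 and N4, a methyl group on C3 and a hydrogen on N4. The other is `[H]/N=[C:5](\C)[OH:1]`. Its C5 holds a methyl group, an imine nitrogen and the hydroxyl oxygen O1. The product is `[H]/N=[C:5](\C)[NH:4][CH:3](C)[OH:1]`.

Now I read off the bonds. C5-N4 forms. O1-C3 forms. C5-O1 breaks. C3-N4 drops to a single bond. The hydroxyl group keeps its hydrogen in both drawings. It leaves C5 and ends up on C3. N4 takes its place on C5. That is the whole bookkeeping, and I commit to it.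

What is open? Where on the path does the transition state lie? How long are the two new bonds there, and how long is the old one? How high is the barrier? Where does each of the three bonds reach the midpoint of its change? And what does the ring look like once the top has been passed?

I need conventions before any number. For the energies, the level is B3LYP-D3(BJ)/def2-SVP in the gas phase and the energies are given in electronic energy, unless something else is named; a barrier is counted from the complex of the two partners. For the bonds, bond orders are Wiberg bond orders in the IAO basis.

I go to the top of the path and look at three sides of the ring, C5-N4, O1-C3 and C5-O1. The calculation finds that at 47% of the stretch of the path in which the bonds change the electronic energy at B3LYP-D3(BJ)/def2-SVP in the gas phase is 61.6 kcal/mol above the complex of the two partners, with C5-N4 at 1.72 Å (bond order 0.60), O1-C3 at 1.81 Å (0.48), C5-O1 at 1.62 Å (0.64). As for the place of the saddle point, judged by how far the bond changes have come, the transition state is central.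

How high is that as a barrier? The path's own value is a 61.6 kcal/mol barrier in electronic energy above the complex of the two partners at B3LYP-D3(BJ)/def2-SVP in the gas phase. A second level on the same geometry returns a 61.9 kcal/mol barrier in electronic energy above the complex of the two partners at ωB97M-V/def2-TZVP//B3LYP-D3(BJ)/def2-SVP in the gas phase.

Next, the midpoints of the three bond changes. I take them one at a time. In the computed bond orders, C5-N4 reaches half of its change at 45% of the stretch of the path in which the bonds change. For the oxygen's new bond, O1-C3 reaches half of its change at 47% of that stretch. For the old bond of the oxygen, C5-O1 reaches half of its change at 54% of that stretch.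

Does the path pause anywhere between the two ends? Here the path runs in one stage.

Now the product side. I want to see the same three sides of the ring once more, at a point beyond the top. How close has N4 come to C5, how close has O1 come to C3, and how distant is O1 from C5? On that side of the path, at 73% of the stretch of the path in which the bonds change the electronic energy at B3LYP-D3(BJ)/def2-SVP in the gas phase is 37.6 kcal/mol above the complex of the two partners, with C5-N4 at 1.55 Å (bond order 0.90), O1-C3 at 1.58 Å (0.83), C5-O1 at 1.86 Å (0.25).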